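`COC[N:2]([CH:8]=[O:1])[Si:7](C)(C)C`

Let us start with what sits on the reacting atoms. N2 carries three groups: a methoxymethyl group, the silicon Si7 with its three methyl groups, and the carbon C8. C8 bears a hydrogen and is double-bonded to O1, so O1 stands one atom away from N2. On the board the step reads `COC[N:2]([CH:8]=[O:1])[Si:7](C)(C)C>>COC/[N:2]=[CH:8]/[O:1][Si:7](C)(C)C`.

As drawn, from left to right, this step is a 1,3-shift of a silyl group from nitrogen to oxygen.

In the drawing, Si7-O1 forms and Si7-N2 breaks. N2-C8 rises to a double bond and C8-O1 drops to a single bond.

The forecaster pictured a ring through Si7, N2, C8 and O1, with silicon bound to N2 and O1 at once. The forecaster reasoned that silicon readily expands its coordination, so O1 should reach it while Si7-N2 still stands. It expected Si7-O1 to change before Si7-N2. The forecaster argued that the cyclic arrangement and the partial disruption of the amide would set the cost of the climb. That cost should stay below what a full heterolysis would need. The forecaster judged the two ends comparable in stability, so the transition state should sit near the middle of the path. It concluded that one saddle connects the two ends with no intermediate, and that the path should run as a single concerted stage.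

Now we walk the path itself. Energies are given in electronic energy at B3LYP-D3(BJ)/def2-SVP in the gas phase, unless something else is named, and a barrier is counted from the minimum at the reactant end of the path. The bond orders are of Wiberg's kind, in the IAO basis and the charges are IAO charges.

Where does the transition state lie? The transition state lies at 41% of the stretch of the path in which the bonds change. We look there at Si7 and its two partners, O1 and N2: 41% into the stretch of the path in which the bonds change, the electronic energy at B3LYP-D3(BJ)/def2-SVP in the gas phase stands at 24.0 kcal/mol above the minimum at the reactant end of the path; Si7-O1 is 2.02 Å long (bond order 0.39), Si7-N2 is 2.08 Å long (0.42).

For the climb to that saddle point, the calculation gives a barrier in electronic energy above the minimum at the reactant end of the path at ωB97M-V/def2-TZVP//B3LYP-D3(BJ)/def2-SVP in the gas phase that comes to 21.1 kcal/mol. The path's own profile has a barrier in electronic energy above the minimum at the reactant end of the path at B3LYP-D3(BJ)/def2-SVP in the gas phase that comes to 24.0 kcal/mol. The blind forecast of 23.0 kcal/mol for the barrier in electronic energy above the minimum at the reactant end of the path at B3LYP-D3(BJ)/def2-SVP in the gas phase was 1.0 kcal/mol too low, which counts as a hit.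

On the place of the saddle point, the blind forecast that the transition state would be central holds: the two forming and breaking bonds have made 50% of their change in bond order at the transition state, on average: by that measure (under 40% early, over 60% late) it is central; where it lies on the way, in per cent of the stretch, is another measure.

How do the two silicon bonds run along the path, together or one after the other? Si7-O1 reaches half of its change at 38% of the stretch of the path in which the bonds change, and Si7-N2 reaches half of its change at 46% of that stretch. The blind forecast that Si7-O1 would change before Si7-N2 along the path has the numbers leaning in its favour: they put Si7-O1 ahead, though not by enough on every measure for a firm call.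

As for the profile as a whole, the forecast that the path would run in one stage does not hold: the path runs in two stages through a single transition state, with no minimum between them.

We stay with Si7-O1 and Si7-N2 as the path runs on: 98% into the stretch of the path in which the bonds change, the electronic energy at B3LYP-D3(BJ)/def2-SVP in the gas phase stands at 12.4 kcal/mol above the minimum at the reactant end of the path; Si7-O1 is 1.76 Å long (bond order 0.66), Si7-N2 is 2.65 Å long (0.08). At 98% of that stretch the path is not yet at its end: the energy there lies 4.5 kcal/mol above the minimum at the product end of the path. Between the two ends the calculation finds a reaction energy in electronic energy between the minima at the two ends of the path at B3LYP-D3(BJ)/def2-SVP in the gas phase that comes to 7.9 kcal/mol. At this level the product end lies higher than the forecaster's guess of comparable stability would put it.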